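The reaction as drawn, `C/[N:8]=[CH:9]/C.C#[C:4][CH2:7][NH2:5]>>[NH:5]=[CH2:7].C#[C:4][CH:9](C)[NH:8]C`, has a methyl group and a hydrogen on C9, and a second methyl group on N8, with C9 and N8 joined by a double bond. In the other partner, C7 is a methylene group sitting between the alkyne carbon C4 and the amine nitrogen N5, and H5 is one of the two hydrogens on N5. Comparing the two sides, the alkyne unit has moved from C7 to C9, and H5 has moved from N5 to N8. So C4-C9 and H5-N8 form, while C7-C4 and N5-H5 break. C7-N5 rises to a double bond, and C9-N8 drops to a single bond. At the saddle point, the reacting atoms form a ring of six atoms.

When I read a barrier, I want the level beside it. The saddle point and the minima on both sides were optimised at B3LYP-D3(BJ)/def2-SVP, and each other level is a single point on those geometries. How high is this barrier at each level, and how far apart are the numbers?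

Barriers are counted from the separated molecules; unless something else is named they are given in electronic energy, in the gas phase, at B3LYP-D3(BJ)/def2-SVP. The level of the geometry gives a 48.3 kcal/mol barrier in electronic energy above the separated molecules at B3LYP-D3(BJ)/def2-SVP in the gas phase. The first single point gives a 55.8 kcal/mol barrier in electronic energy above the separated molecules at B3LYP/def2-SVP//B3LYP-D3(BJ)/def2-SVP in the gas phase. The second gives a 57.8 kcal/mol barrier in electronic energy above the separated molecules at M06-2X/def2-TZVP//B3LYP-D3(BJ)/def2-SVP in the gas phase. The third gives a 59.8 kcal/mol barrier in electronic energy above the separated molecules at ωB97M-V/def2-TZVP//B3LYP-D3(BJ)/def2-SVP in the gas phase.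

What about the two sides of the equation, with each molecule on its own? The level of the geometry has a reaction energy of 7.1 kcal/mol in electronic energy between the separate, relaxed molecules of the two sides at B3LYP-D3(BJ)/def2-SVP in the gas phase. The first single point has a reaction energy of 8.7 kcal/mol in electronic energy between the separate, relaxed molecules of the two sides at B3LYP/def2-SVP//B3LYP-D3(BJ)/def2-SVP in the gas phase. The second has a reaction energy of 6.9 kcal/mol in electronic energy between the separate, relaxed molecules of the two sides at M06-2X/def2-TZVP//B3LYP-D3(BJ)/def2-SVP in the gas phase, and the third has a reaction energy of 6.5 kcal/mol in electronic energy between the separate, relaxed molecules of the two sides at ωB97M-V/def2-TZVP//B3LYP-D3(BJ)/def2-SVP in the gas phase.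

Now back to the barrier, to set each level against the one that found the geometry, in the same order. The dispersion term comes up at the start of that list: at B3LYP-D3(BJ)/def2-SVP, in electronic energy, the D3(BJ) dispersion term lowers the barrier, counted from the separated molecules, by 7.5 kcal/mol. For the second single point, in electronic energy in the gas phase, the change from B3LYP-D3(BJ)/def2-SVP to M06-2X/def2-TZVP//B3LYP-D3(BJ)/def2-SVP raises the barrier, counted from the separated molecules, by 9.5 kcal/mol. For the third, in electronic energy in the gas phase, the change from B3LYP-D3(BJ)/def2-SVP to ωB97M-V/def2-TZVP//B3LYP-D3(BJ)/def2-SVP raises the barrier, counted from the separated molecules, by 11.5 kcal/mol.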